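In `C1(CC1)n1c2c(c(=O)c(c1)C(=O)O)cc(F)c(N1CC([C@H](N[C:7](=[O:1])[O:2][C:5]([CH3:3])(C)C)CC1)(C)C)c2OC>>O(C)c1c(N2CC[C@@H](N[C:7]([OH:1])=[O:2])C(C2)(C)C)c(F)cc2c1n(cc(c2=O)C(O)=O)C1CC1.[CH2:3]=[C:5](C)C`, O1-H3 has to form, while O2-C5 and C3-H3 have to break. This is a loss of isobutene from a tert-butyl carbamate.

What stands around these atoms? C7 carries O1, O2 and the carbamate nitrogen, and O2 links C7 to C5. C5 bears two methyl groups and C3, which is itself a methyl group, and H3 is one of the three hydrogens on C3. The carboxylic acid, the fluorine, the methoxy group and the cyclopropyl group are drawn alike on both sides, and none of their atoms carries a label.

What else differs between the two sides as drawn? C7-O1 falls to a single bond, C7-O2 becomes double and C5-C3 rises to a double bond. H3 moves from C3 to O1 in the same step. Read along the labels, H3, C3, C5, O2, C7 and O1 form a chain of atoms in the reactant, and the new bond joins the two outer atoms of that chain.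

That leaves the saddle point open. How long is O2-C5 there? Does H3 sit nearer to C3 or to O1? Is the gap at O2-C5 wider than either distance around the hydrogen?

Take the carbon-oxygen bond that breaks: the computed structures carry O2-C5 measuring 1.46 Å at the path's start and O2-C5 measuring 2.14 Å at the saddle. On C3, the optimised structures have C3-H3 at 1.09 Å at the start of the path and C3-H3 measuring 1.27 Å at the saddle. The other partner of the hydrogen shows an O1-H3 distance of 1.37 Å at the transition state and O1-H3 measuring 0.98 Å at the product end of the path.

Wiberg bond orders come from GFN2-xTB. The same three bonds show O1-H3 with a bond order of 0.31 in the transition structure, O2-C5 with a bond order of 0.23 and C3-H3 with a bond order of 0.52. What of the bonds around them, on C7 and between C5 and C3? The same structure holds C7-O1 with a bond order of 1.33, C7-O2 with a bond order of 1.41 and C5-C3 with a bond order of 1.36.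

What is the barrier, and where does the step finish in energy? Behind coordinates and energies stands a neural network potential named OrbMol v2. The potential approximates ωB97M-V with def2-TZVPD. A small network taught on like steps at the potential's target DFT level adjusted the electronic energies and left the geometries unchanged. Gas-phase electronic energy is meant, counted from the minimum on the reactant side. In the calculation, the climb comes out as a barrier of 43.5 kcal/mol. For the products, the computation finds a 12.2 kcal/mol reaction energy, from the first minimum to the last, with the products together as one complex. The barrier is that of a single starting conformer. The electronic energies contain no zero-point energy, and a hydrogen moves in this step.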